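Question: how closely can the barrier of the rearrangement `C/[C:5](O)=[C:9](\N)[CH2:3][CH:2]=O>>C[C@@:5](O)([CH:2]=O)[C:9](N)=[CH2:3]` be estimated from its class of reactions alone, and what does the calculation itself return?

Begin with the reactant `C/[C:5](O)=[C:9](\N)[CH2:3][CH:2]=O`. C5 carries a methyl group and a hydroxyl group and is drawn with a double bond to C9. C9 carries the amino group and the methylene carbon C3, and C3 in turn holds the formyl carbon C2. In the product `C[C@@:5](O)([CH:2]=O)[C:9](N)=[CH2:3]` the formyl group sits on C5, which has become a stereocentre with four different partners, and C3 is a terminal methylene end. Reading the two drawings against one another gives the changes. C5-C2 forms. C3-C2 breaks. C5-C9 drops to a single bond, and C3-C9 rises to a double bond. The formyl group thus moves from one end of the three-carbon chain C3, C9, C5 to the other, and the reacting atoms C2, C3, C9 and C5 close a ring of four atoms at the transition state.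

By what is this reaction sorted into a class, and over which reactions are the numbers of that class counted?

The members of the class share this much: C5-C2 forms, C3-C2 breaks, and C3-C9 and C5-C9 change their bond order, from one reactant molecule, in the RGD1 data set, computed anew at B3LYP-D3(BJ)/def2-SVP. Nothing else is shared by rule. The numbers of the class are counted over 55 of the reactions of this class from the RGD1 data set that we have computed anew, each with a path of our own that joins its two ends.

Geometry comes before energy. How long is the forming bond at the saddle points counted there? The spread runs from a 10th-percentile C5-C2 length of 1.73 Å at the transition states of the class through a median C5-C2 length of 1.96 Å to a 90th-percentile C5-C2 length of 2.38 Å. What does that imply for the present case? For the forming bond, the class card's estimate of 1.98 Å for C5-C2 at the transition state, made without this reaction, came out 0.22 Å too long. For the breaking bond, the class card's estimate of 1.96 Å for C3-C2 at the transition state, made without this reaction, came out 0.17 Å too long. The optimised saddle point of this reaction itself has C5-C2 at 1.76 Å and C3-C2 at 1.79 Å at the transition state. Which of the two bonds has changed further there? A word on the yardstick is needed: by bond order is meant the Wiberg bond order in the IAO basis, at B3LYP-D3(BJ)/def2-SVP. On that yardstick, C5-C2 is further along than C3-C2 at the transition state, and along the path the saddle point is central.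

Now the energies, with the convention stated once: unless something else is named, an energy here is an electronic energy at ωB97M-V/def2-TZVP on geometries from B3LYP-D3(BJ)/def2-SVP in the gas phase, and a barrier is counted from the minimum at the reactant end of the path. The anchor is a median barrier of the class of 66.0 kcal/mol in electronic energy above the minimum at the reactant end of the path. Beside it stands a median reaction energy of the class of 6.2 kcal/mol in electronic energy. How far does a number of this sort carry over to a single reaction? For the present rearrangement, the class card's estimate of 66.2 kcal/mol for the barrier in electronic energy above the minimum at the reactant end of the path at ωB97M-V/def2-TZVP//B3LYP-D3(BJ)/def2-SVP in the gas phase, made without this reaction, came out 25.1 kcal/mol too high. How reliable is the card by its own test? That test returns a mean absolute error of 13.1 kcal/mol for the card's own estimate of the barrier in electronic energy (the median of the other members), each member left out in turn, and for 7% of the members the left-out estimate lies within two kcal/mol of the calculated barrier. What, finally, does the calculation on this reaction's own path return? The two minima are separated by a reaction energy of -1.4 kcal/mol in electronic energy between the minima at the two ends of the path at ωB97M-V/def2-TZVP//B3LYP-D3(BJ)/def2-SVP in the gas phase. The migration of the formyl group from C3 to C5 has a barrier of 41.1 kcal/mol in electronic energy above the minimum at the reactant end of the path at ωB97M-V/def2-TZVP//B3LYP-D3(BJ)/def2-SVP in the gas phase.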